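What actually happens, bond by bond, when these two molecules join, and how high is the climb?

Let us take it slowly and begin at the reactant end of the path, with every bond as drawn on the left of this scheme: `COC(=O)[c:9]1c(=O)o[cH:4][cH:1][cH:3]1.CO/[CH:7]=[CH:8]/C>>COC(=O)[C@:9]12C(=O)O[C@H:4]([CH:1]=[CH:3]1)[C@@H:7](OC)[C@@H:8]2C`.

As drawn, from left to right, this step is a Diels-Alder reaction of a 2-pyrone with an alkene.

Read the left side carefully. The first molecule is a ring of six atoms, five carbons and one oxygen, and one of those carbons carries a carbonyl oxygen. C9 is bonded to that carbonyl carbon and carries the ester group. C4 is bonded to the ring oxygen and carries a hydrogen. Between them lie C3 and C1, and the chain of ring carbons runs C9, C3, C1, C4. The second molecule holds one carbon-carbon double bond, C8-C7. C7 carries the methoxy group and C8 carries the methyl group.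

Now compare the right side. Throughout, by bond order is meant the Wiberg bond order in the IAO basis. As drawn, C9-C8 and C4-C7 are the two bonds that form, and they join the second molecule to both ends of that chain of ring carbons. C8-C7 drops to a single bond. In the ring, C9-C3 and C1-C4 drop to single bonds, and C3-C1 rises to a double bond. The ring oxygen and the carbonyl carbon stay in place as a link between C4 and C9.

Now for the energy: energies are given in electronic energy at B3LYP-D3(BJ)/def2-SVP in the gas phase, unless something else is named, and a barrier is counted from the complex of the two partners.

What do the pairs C9, C8 and C4, C7 look like on the way up? In the calculation, at 2% of the stretch of the path in which the bonds change the electronic energy at B3LYP-D3(BJ)/def2-SVP in the gas phase is 10.7 kcal/mol above the complex of the two partners, with C9-C8 at 2.68 Å (bond order 0.05), C4-C7 at 2.61 Å (0.06).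

Keep your eye on those same four atoms, C9, C8, C4 and C7.

Where does the transition state lie? The transition state comes at 50% of the stretch of the path in which the bonds change.

And how far have the bond changes come there? Judged by how far the bond changes have come at the transition state, 45% on average (under 40% early, over 60% late), the transition state is central; the per cent of the stretch says where it lies on the way, which is another measure.

How high is that transition state? Computed, the climb to it is a barrier in electronic energy above the complex of the two partners at B3LYP-D3(BJ)/def2-SVP in the gas phase that comes to 27.2 kcal/mol. Next to it stands a barrier in electronic energy above the complex of the two partners at ωB97M-V/def2-TZVP//B3LYP-D3(BJ)/def2-SVP in the gas phase that comes to 29.0 kcal/mol.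

For the shape of the path as a whole, along the path the bonds change in one stage.

Now return to C9-C8 and C4-C7: at 100% of the stretch of the path in which the bonds change the electronic energy at B3LYP-D3(BJ)/def2-SVP in the gas phase is 1.0 kcal/mol below the complex of the two partners, with C9-C8 at 1.73 Å (bond order 0.86), C4-C7 at 1.58 Å (0.93).

In the calculation, at 100% of that stretch the path is not yet at its end: the energy there lies 10.1 kcal/mol above the minimum at the product end of the path. The calculation assigns the step a reaction energy of -11.1 kcal/mol in electronic energy between the minima at the two ends of the path at B3LYP-D3(BJ)/def2-SVP in the gas phase. With the geometries unchanged, a better level, ωB97M-V/def2-TZVP, gives this step a reaction energy of -19.6 kcal/mol.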